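Question: how high is the barrier for the exo addition of `C=CC(N)=O` to `Brc1ccco1`, with the amide carbonyl s-cis to the reacting double bond beside it, and what does that figure depend on?

Start with the structures as drawn. In `Br[c:5]1o[cH:6][cH:8][cH:4]1` the five-membered ring holds one oxygen atom, and that oxygen joins C5 and C6. C5 carries the bromine atom, while C6, C8 and C4 each carry a hydrogen atom. In `NC(=O)[CH:3]=[CH2:1]` the amide group sits on C3, and C1 is a plain methylene end. The product is `NC(=O)[C@@H:3]1[C@:5]2(Br)O[C@@H:6]([CH:8]=[CH:4]2)[CH2:1]1`. Two bonds form: C5-C3 is a new bond, and C6-C1 is a new bond. C5-C4 drops to a single bond, C8-C6 drops to a single bond, C3-C1 drops to a single bond, and C4-C8 rises to a double bond. The reacting atoms form a ring of six atoms at the transition state. In the product the bromine atom stands on a bridgehead carbon beside the bridging oxygen, and the amide group stands on the neighbouring carbon C3.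

From these structures alone, the forecaster reasoned that the oxygen ring would be a reluctant partner because it should have to give up its cyclic stabilisation. It thought that the bromine atom would do little to help the ring, and it thought that the amide group would help the alkene only somewhat. The barrier was therefore expected to be an ordinary one for such a ring with such an alkene. For the reaction energy, the forecaster weighed the lost stabilisation against the two new single bonds and expected a mildly downhill result.

An energy needs its convention stated beforehand: the level is ωB97M-V/def2-TZVP//B3LYP-D3(BJ)/def2-SVP in the gas phase and the energies are given in electronic energy, unless something else is named; a barrier is counted from the separated molecules. For the saddle point the calculation finds a barrier of 19.5 kcal/mol in electronic energy above the separated molecules at ωB97M-V/def2-TZVP//B3LYP-D3(BJ)/def2-SVP in the gas phase. On the height of the climb, the blind forecast of 22.0 kcal/mol for the barrier in electronic energy above the separated molecules at ωB97M-V/def2-TZVP//B3LYP-D3(BJ)/def2-SVP in the gas phase came out 2.5 kcal/mol too high. The product side comes with a -16.2 kcal/mol reaction energy in electronic energy between the separate, relaxed molecules of the two sides at ωB97M-V/def2-TZVP//B3LYP-D3(BJ)/def2-SVP in the gas phase. The blind forecast of -10.0 kcal/mol for the reaction energy in electronic energy between the separate, relaxed molecules of the two sides at ωB97M-V/def2-TZVP//B3LYP-D3(BJ)/def2-SVP in the gas phase came out 6.2 kcal/mol too high.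

Next comes the level of theory, on the same geometries: with the saddle point and the minima on both sides kept as optimised at B3LYP-D3(BJ)/def2-SVP, the barrier in electronic energy above the separated molecules in the gas phase comes to 15.4 kcal/mol at B3LYP-D3(BJ)/def2-SVP, 24.1 kcal/mol at B3LYP/6-31G(d), 14.8 kcal/mol at PBE0-D3(BJ)/def2-TZVP, 21.9 kcal/mol at ωB97X-D/def2-TZVP and 19.5 kcal/mol at ωB97M-V/def2-TZVP. Against the level of the geometry itself, going from B3LYP-D3(BJ)/def2-SVP to B3LYP/6-31G(d)//B3LYP-D3(BJ)/def2-SVP, in electronic energy in the gas phase, raises the barrier, counted from the separated molecules, by 8.7 kcal/mol. Likewise, going from B3LYP-D3(BJ)/def2-SVP to ωB97X-D/def2-TZVP//B3LYP-D3(BJ)/def2-SVP, in electronic energy in the gas phase, raises the barrier, counted from the separated molecules, by 6.5 kcal/mol. For the third functional, going from B3LYP-D3(BJ)/def2-SVP to PBE0-D3(BJ)/def2-TZVP//B3LYP-D3(BJ)/def2-SVP, in electronic energy in the gas phase, moves the barrier, counted from the separated molecules, by 0.5 kcal/mol, which counts as about the same.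

The medium is the remaining variable. For acetonitrile, going from the gas phase to the SMD (solvation model based on density) continuum model of acetonitrile at B3LYP-D3(BJ)/def2-SVP, in electronic energy, moves the barrier, counted from the separated molecules, by 0.4 kcal/mol, which counts as about the same. For toluene, going from the gas phase to the SMD (solvation model based on density) continuum model of toluene at B3LYP-D3(BJ)/def2-SVP, in electronic energy, moves the barrier, counted from the separated molecules, by 0.1 kcal/mol, which counts as about the same.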